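A methoxy group sits on one carbon of the four-membered ring in `CO[C:4]1=[N:9][C@H:6](C2OCCO2)[CH2:1]1` and `CO[C:4]1=[N:9][C@H:6](C2CCCC2)[CH2:1]1`, and that ring holds three carbons and one nitrogen. Going round the ring, C4 bears the methoxy group and is doubly bonded to N9, N9 is joined to C6, C6 is joined to the methylene carbon C1, and C1 is joined to C4. The two members differ at C6 alone, which bears a dioxolanyl group in one and a cyclopentyl group in the other. Both groups are five-membered rings joined through a ring carbon. In the dioxolanyl group that carbon stands between two oxygens, whereas the cyclopentyl ring holds carbons alone. The reaction opens the reactants to `[CH2:1]=[C:4](/[N:9]=[CH:6]/C1OCCO1)OC` and `[CH2:1]=[C:4](/[N:9]=[CH:6]/C1CCCC1)OC`. C1-C6 breaks, C1-C4 rises to a double bond, N9-C6 rises to a double bond and C4-N9 drops to a single bond. The varied group stands directly on C6, an atom that loses its bond to C1.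

The forecaster reasoned that the difference between the members would be electronic. A plain alkyl group such as cyclopentyl should be a mild donor toward the electron-poor imine carbon forming at C6. The forecaster judged the acetal carbon of the dioxolanyl group to be inductively withdrawing at the point of attachment. Such a group should raise the energy of a transition state in which C6 takes on imine character. The forecaster expected the cyclopentyl member to have the lower barrier, and it guessed a size for the gap.

Energies are given in electronic energy at ωB97M-V/def2-TZVP//B3LYP-D3(BJ)/def2-SVP in the gas phase, unless something else is named, and a barrier is counted from the reactant at its lowest located minimum. The blind forecast that the cyclopentyl member would have the lower barrier holds: the barrier in electronic energy above the reactant at its lowest located minimum at ωB97M-V/def2-TZVP//B3LYP-D3(BJ)/def2-SVP in the gas phase for the cyclopentyl member, 37.4 kcal/mol, is lower than that for the 1,3-dioxolan-2-yl member, 41.4 kcal/mol. On the size of the gap, the blind forecast of 1.5 kcal/mol for the gap by which the cyclopentyl member would lie below the other, both barriers taken in electronic energy above the reactant at its lowest located minimum at ωB97M-V/def2-TZVP//B3LYP-D3(BJ)/def2-SVP in the gas phase, came out 2.5 kcal/mol too small. In the calculation, the barrier in electronic energy above the reactant at its lowest located minimum at ωB97M-V/def2-TZVP//B3LYP-D3(BJ)/def2-SVP in the gas phase of the cyclopentyl member lies 4.0 kcal/mol below that of the 1,3-dioxolan-2-yl member.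

The next bond to ask about at each transition state is C1-C6, with the varied group on its C6 end. By bond order is meant the Wiberg bond order in the IAO basis, by charge the IAO charge, at B3LYP-D3(BJ)/def2-SVP. For this breaking bond, the share of its change in bond order that C1-C6 has made at the transition state of the 1,3-dioxolan-2-yl member, 47%, and that at the transition state of the cyclopentyl member, 48%, are about the same. Along the whole path, the transition state is central in both members. At the atom that carries the varied group, the charge on C6 at the transition state of the cyclopentyl member, 0.08 e, is more positive than that at the transition state of the 1,3-dioxolan-2-yl member, 0.04 e. The methylene end of the same bond shows a charge of -0.39 e on C1 at the transition state of the 1,3-dioxolan-2-yl member and a charge of -0.41 e on C1 at the transition state of the cyclopentyl member. The step ends at the open products, and the reaction energy in electronic energy between the separate, relaxed molecules of the two sides at ωB97M-V/def2-TZVP//B3LYP-D3(BJ)/def2-SVP in the gas phase for the 1,3-dioxolan-2-yl member, 9.1 kcal/mol, is higher than that for the cyclopentyl member, 4.4 kcal/mol. A second comparison of the barriers remains: the barrier in electronic energy above the reactant at its lowest located minimum at B3LYP-D3(BJ)/def2-SVP in the gas phase for the 1,3-dioxolan-2-yl member, 38.1 kcal/mol, is higher than that for the cyclopentyl member, 33.4 kcal/mol.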